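`[CH:1]#[N+:9][CH2-:4].C[C:2](C)=[N:8]C(F)(F)F`

The bonds to make are C1-C2 and C4-N8, in this reaction: `[CH:1]#[N+:9][CH2-:4].C[C:2](C)=[N:8]C(F)(F)F>>C[C:2]1(C)[CH:1]=[N:9][CH2:4][N:8]1C(F)(F)F`. The step drawn here, read from left to right, is a 1,3-dipolar cycloaddition of a nitrile ylide to an imine.

On the left stands the ylide, a chain of three heavy atoms. C1 carries one hydrogen and a triple bond to N9, N9 carries the formal positive charge, and C4, a methylene end bonded to N9, carries the formal negative charge. Its partner is the imine: C2 bears two methyl groups and a double bond to N8, and N8 bears a trifluoromethyl group. On the right stands one neutral molecule, a ring of five atoms in which C2 is bonded to C1, C1 to N9, N9 to C4, C4 to N8, and N8 back to C2. No atom leaves its partner in this step. C2-N8 drops to a single bond. The triple bond of the ylide appears as a double bond in the ring, and N9 now carries no charge and no hydrogen. C2 has four neighbours on the product side: two methyl carbons, C1 and N8. C4 stands between two nitrogens, and N8 has three carbon neighbours: C2, C4 and the carbon of the trifluoromethyl group.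

Reaction energies are differences between the separate, relaxed molecules of the two sides; both levels are run on one set of geometries, from B3LYP-D3(BJ)/def2-SVP; all energies are electronic energies in the gas phase. At B3LYP-D3(BJ)/def2-SVP this step's reaction energy is -63.1 kcal/mol; at ωB97M-V/def2-TZVP it is -67.0 kcal/mol, a shift of -3.9 kcal/mol. Among the 45 steps counted for this class, the same change of level shifts the reaction energy by -4.8 kcal/mol in the median, by -5.6 kcal/mol to -3.9 kcal/mol in eight of ten; this step is among those counted and lies at the upper end of that span. For a further step in this class, the estimate of the reaction energy at ωB97M-V/def2-TZVP is the value at B3LYP-D3(BJ)/def2-SVP less 4.8 kcal/mol, with a margin of 0.9 kcal/mol, that span's farthest reach from its median; it is the shift's spread that the margin measures: how near either level comes to the true value is another matter. Applied to this step, the rule turns -63.1 kcal/mol into -67.9 kcal/mol (less 4.8 kcal/mol), where ωB97M-V/def2-TZVP gives -67.0 kcal/mol, 0.9 kcal/mol away, inside the margin.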